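What can be said about the barrier of a reaction before anything is computed for the molecule itself? The drawings come first, and then a set of related reactions that have been followed through.

The reactant is `C[c:5]1[cH:7][n:9][nH][c:4]1O`, a ring of five atoms: two neighbouring nitrogens and three carbons. C4 carries the hydroxyl group, C5 the methyl group, C7 a hydrogen, and N9 is the nitrogen without a hydrogen. The product is `C[C:5]1=[CH:7][N:9]2N[C:4]21O`.

Which bonds must change? In the reactant C4 and N9 are both bonded to the nitrogen that bears the hydrogen, and they are not joined to one another directly. In the product the new bond C4-N9 forms, so a ring of three atoms closes across the old ring. Nothing breaks as drawn. The remaining bonds C4-C5, C5-C7 and C7-N9 run from C4 round to N9 by the other way.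

To which set of reactions does this one belong?

The members of the class share this much: C4-N9 forms, and C4-C5 and C5-C7 and C7-N9 change their bond order, from one reactant molecule, in the RGD1 data set, computed anew at B3LYP-D3(BJ)/def2-SVP. Nothing else is shared by rule. The numbers of the class are counted over the 43 reactions of this class from the RGD1 data set that we have computed anew, each with a path of our own that joins its two ends.

How long is the forming bond at the saddle points of these reactions? Among them the calculations show a median C4-N9 length of 1.88 Å at the transition states of the class. Carried over to the present molecule, the class card's estimate of 1.88 Å for C4-N9 at the transition state, made without this reaction, came out 0.05 Å too long. The optimised saddle point of this reaction has C4-N9 at 1.83 Å at the transition state, and this is a central transition state.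

Now the energies, and a convention is needed for them: energies are given in electronic energy at ωB97M-V/def2-TZVP//B3LYP-D3(BJ)/def2-SVP in the gas phase, unless something else is named, and a barrier is counted from the minimum at the reactant end of the path.

How high do the barriers of the class lie? The anchor is a median barrier of the class of 95.5 kcal/mol in electronic energy above the minimum at the reactant end of the path. How wide is the spread round it? At one end stands a 10th-percentile barrier of the class of 81.3 kcal/mol, and at the other end stands a 90th-percentile barrier of the class of 104.3 kcal/mol. The reaction energies have a middle value too, a median reaction energy of the class of 72.7 kcal/mol in electronic energy.

What does this give for the molecule at hand, and how does it stand beside the calculation? Here the class card's estimate of 95.5 kcal/mol for the barrier in electronic energy above the minimum at the reactant end of the path at ωB97M-V/def2-TZVP//B3LYP-D3(BJ)/def2-SVP in the gas phase, made without this reaction, came out 4.3 kcal/mol too high.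

How good is such a forecast when it is tried on the other reactions of the set? The test yields a mean absolute error of 6.6 kcal/mol for the card's own estimate of the barrier in electronic energy (the median of the other members), each member left out in turn. Counted another way, for 23% of the members the left-out estimate lies within two kcal/mol of the calculated barrier.

What, finally, are this reaction's own energies? From reactant to product the path spans a reaction energy of 73.6 kcal/mol in electronic energy between the minima at the two ends of the path at ωB97M-V/def2-TZVP//B3LYP-D3(BJ)/def2-SVP in the gas phase. For the closure of C4-N9 in this molecule the calculation finds a 91.2 kcal/mol barrier in electronic energy above the minimum at the reactant end of the path at ωB97M-V/def2-TZVP//B3LYP-D3(BJ)/def2-SVP in the gas phase.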